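`CN(C)C(=O)[C@]1(C)C[C@H:9]2[C:2](=O)[O:8][C@@H:1]1[CH:5]=[CH:4]2>>O=[C:2]=[O:8].CN(C)C(=O)[C@]1(C)C[CH:9]=[CH:4][CH:5]=[CH:1]1`

`CC1(C)C[C@H:9]2[C:2](=O)[O:8][C@@H:1]1[CH:5]=[CH:4]2>>O=[C:2]=[O:8].CC1(C)C[CH:9]=[CH:4][CH:5]=[CH:1]1`

Read from left to right, both reactions drawn here are of one class: each is a retro-Diels-Alder loss of carbon dioxide from the bicyclic adduct of a 2-pyrone and an alkene.

In the dimethylcarbamoyl member and the methyl member alike, the reacting core is the same. Each reactant is a bridged bicyclic lactone with C9 and C1 as bridgeheads, and three two-atom bridges join them. The ester bridge runs from C9 to the carbonyl carbon C2, then to the ring oxygen O8, then to C1. The alkene bridge has C4 on C9 and C5 on C1. The saturated bridge has a methylene on C9 and an unlabelled quaternary carbon on C1.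

Two bonds break in each reaction, C9-C2 and C1-O8, and no new bond forms between atoms that start apart. C9-C4 rises to a double bond, and so does C5-C1, while C4-C5 drops to a single bond. O8-C2 rises to a double bond.

One group differs. The quaternary carbon carries a methyl group in both members; its other substituent is a dimethylcarbamoyl group in the dimethylcarbamoyl member and another methyl group in the methyl member. This carbon is bonded directly to C1, so the changed group sits next to a reacting atom, on a carbon whose own bonds all stay.

The products of each reaction are carbon dioxide, made of C2, O8 and the carbonyl oxygen, and a conjugated cyclohexadiene that keeps the quaternary carbon and its two substituents.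

No structure is optimised anew for the other kind of energy: geometries and harmonic frequencies are those of B3LYP-D3(BJ)/def2-SVP; two barriers that lie 1.0 kcal/mol or less apart count as too close to call; the level and the medium stay the same throughout: B3LYP-D3(BJ)/def2-SVP, in the gas phase; for either member a barrier is the height above the reactant at its lowest located minimum; the free energies are for 298.15 K, each molecule taken as an ideal gas at 1 atm.

In electronic energy the calculation gives 34.6 kcal/mol for the dimethylcarbamoyl member and 32.1 kcal/mol for the methyl member, a gap of 2.5 kcal/mol with the methyl member as the lower.

For the dimethylcarbamoyl member the barrier in free energy is 31.5 kcal/mol, for the methyl member it is 29.1 kcal/mol: the methyl member has the lower barrier, by 2.4 kcal/mol.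

The dimethylcarbamoyl member's barrier moves by -3.1 kcal/mol from electronic energy to free energy, the methyl member's by -3.0 kcal/mol; with its sign, as the methyl member's barrier less the dimethylcarbamoyl member's, the gap reads -2.5 kcal/mol and then -2.4 kcal/mol: a move of 0.1 kcal/mol.

Among 115 counted pairs that 117 reactions of the class form, a barrier's move has a median size of 3.1 kcal/mol, a gap's move one of 0.2 kcal/mol, and eight of ten gaps move by no more than 0.3 kcal/mol; 26 of the pairs have a gap that is called in electronic energy: in free energy the order is kept in 21 of these, turned round in none and too close to call in 5; this pair is one of those counted.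

Should a further pair of this class come up, what the gap is in electronic energy serves as the estimate in free energy, and eight of ten stay within 0.3 kcal/mol of that; a barrier by itself moves by 3.1 kcal/mol in the median, at least twice as far as a gap (0.2 kcal/mol); how true the harmonic treatment is lies outside these numbers.

The gap of this pair moves by 0.1 kcal/mol, which lies within the 0.3 kcal/mol that covers eight cases of ten; the order of the two holds, with the methyl member the lower in electronic energy as in free energy.

How often such an estimate holds was counted on some computed cases of the class; for further cases it may hold less often.

Outside that comparison, on the same geometries, the more reliable ωB97M-V/def2-TZVP gives electronic barriers of 42.8 kcal/mol for the dimethylcarbamoyl member and 39.1 kcal/mol for the methyl member.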